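We start at the reactant end and write the two partners on the board, with every bond as drawn: `C/[N+:2]([CH2-:7])=[CH:6]\C.COC(=O)CC[C:5]#[CH:8]>>COC(=O)CC[C:5]1=[CH:8][C@@H:6](C)[N:2](C)[CH2:7]1`. The step drawn here, read from left to right, is a 1,3-dipolar cycloaddition of an azomethine ylide to an alkyne. Let us read the labels slowly. In the left-hand partner, N2 carries the formal positive charge; it holds a methyl group, a double bond to C6 and a single bond to C7. C7 is a methylene end with the formal negative charge. C6 carries a methyl group and one hydrogen. In the alkyne, C5 and C8 share the triple bond; C8 is the terminal carbon with its hydrogen, and C5 carries a chain of two methylene groups leading to the methyl ester group.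

On the right of the arrow, two bonds form: C6-C8 and C7-C5. The product holds a ring of five atoms, N2, C6, C8, C5 and C7. C6-N2 drops to a single bond, and the product has a double bond between C5 and C8.

Now we need the calculation. For everything that comes, unless the sentence names something else, read every energy as electronic energy at B3LYP-D3(BJ)/def2-SVP in the gas phase and every barrier as measured from the complex of the two partners. In the same way, charges are IAO charges and bond orders are Wiberg bond orders in the IAO basis.

On the calculated path we watch C6 and C8 on one side, C7 and C5 on the other: 1% into the stretch of the path in which the bonds change, the electronic energy at B3LYP-D3(BJ)/def2-SVP in the gas phase stands at 2.6 kcal/mol above the complex of the two partners; C6-C8 is 2.85 Å long (bond order 0.05), C7-C5 is 2.98 Å long (0.05).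

Where does the transition state lie? The transition state lies at 29% of the stretch of the path in which the bonds change.

How high is the climb to it? The calculation gives a 4.1 kcal/mol barrier at B3LYP-D3(BJ)/def2-SVP in the gas phase, in electronic energy, above the complex of the two partners. Beside it stands a 4.2 kcal/mol barrier at ωB97M-V/def2-TZVP//B3LYP-D3(BJ)/def2-SVP in the gas phase, in electronic energy, above the complex of the two partners.

How do we class this transition state by its bond orders? Early or late is judged here by the bond orders: on average the two forming bonds have come 18% of their way at the transition state (early under 40%, late over 60%), which makes it early; the place on the way, in per cent of the stretch, is a second measure.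

At the saddle point itself, which of C6-C8 and C7-C5 has come further? At the transition state, C6-C8 and C7-C5 are about equally far along.

Along the whole path, do these two bonds change in the same stretch, or one behind the other? Along the path C6-C8 and C7-C5 change together.

And where along the stretch does each of the two stand at its midpoint? C6-C8 is half changed at 54% of the stretch of the path in which the bonds change, and C7-C5 is half changed at 55% of that stretch.

The path has a single stage.

We return to C6-C8 and C7-C5: 75% into the stretch of the path in which the bonds change, the electronic energy at B3LYP-D3(BJ)/def2-SVP in the gas phase stands at 27.8 kcal/mol below the complex of the two partners; C6-C8 is 1.93 Å long (bond order 0.77), C7-C5 is 1.95 Å long (0.76). The path goes on beyond the point at 75% of that stretch: the energy there is still 46.9 kcal/mol above the minimum at the product end of the path. The calculation places the whole step at a reaction energy of -74.7 kcal/mol at B3LYP-D3(BJ)/def2-SVP in the gas phase, in electronic energy, between the minima at the two ends of the path.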